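`COC(=O)c1ccc([C@@H:6]2[CH:7]=[CH:3][CH2:4][S@@:2](=O)[O:8]2)cc1`

Let us start with the ring on the board, six atoms as drawn, and go round it: C6, C7, C3, C4, S2, O8. C7 and C3 share the double bond, C4 is a methylene, and S2 carries one further oxygen outside the ring. C6 bears a benzene ring with the ester group opposite it. Here is the step we want to follow: `COC(=O)c1ccc([C@@H:6]2[CH:7]=[CH:3][CH2:4][S@@:2](=O)[O:8]2)cc1>>COC(=O)c1ccc(/[CH:6]=[CH:7]\[CH:3]=[CH2:4])cc1.O=[S:2]=[O:8]`.

As drawn, from left to right, this step is a retro-hetero-Diels-Alder loss of sulfur dioxide from a sultine to a diene.

Reading across the arrow, we see that C4-S2 and C6-O8 break. On the right, C7-C3 drops to a single bond, while C4-C3 and C7-C6 each rise to a double bond. S2 leaves with its two oxygens, and O8-S2 rises to a double bond. At the saddle point the reacting atoms form a ring of six atoms, with an endo shape.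

We have one set of structures for all of this: the saddle point and the minima on both sides are optimised at B3LYP-D3(BJ)/def2-SVP in the gas phase. Every other level is a single point on those structures. What does a change of level do to the barrier for this one saddle point, and how high is that barrier at each level? Before we write any energy on the board, we fix the convention: energies are given in electronic energy at B3LYP-D3(BJ)/def2-SVP in the gas phase, unless something else is named, and a barrier is counted from the reactant at its lowest located minimum.

We take the shifts next, by name, with B3LYP/6-31G(d) and then ωB97X-D/def2-SVP. On the board goes the opening line: going from B3LYP-D3(BJ)/def2-SVP to B3LYP/6-31G(d)//B3LYP-D3(BJ)/def2-SVP, in electronic energy in the gas phase, moves the barrier, counted from the reactant at its lowest located minimum, by 0.5 kcal/mol, which counts as about the same. Beneath it we add the second line: going from B3LYP-D3(BJ)/def2-SVP to ωB97X-D/def2-SVP//B3LYP-D3(BJ)/def2-SVP, in electronic energy in the gas phase, raises the barrier, counted from the reactant at its lowest located minimum, by 8.5 kcal/mol.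

Now, what are the barriers themselves? In the calculation, keeping the structures of the saddle point and of the minima on both sides as B3LYP-D3(BJ)/def2-SVP gave them, the barrier in electronic energy above the reactant at its lowest located minimum in the gas phase is 20.2 kcal/mol at B3LYP-D3(BJ)/def2-SVP, 20.7 kcal/mol at B3LYP/6-31G(d) and 28.7 kcal/mol at ωB97X-D/def2-SVP.

Now the reaction energies. How far apart do the ring on the left and the two separate molecules on the right lie at each level? We write down a reaction energy in electronic energy between the separate, relaxed molecules of the two sides at B3LYP-D3(BJ)/def2-SVP in the gas phase that comes to 12.1 kcal/mol. Beside it goes a reaction energy in electronic energy between the separate, relaxed molecules of the two sides at B3LYP/6-31G(d)//B3LYP-D3(BJ)/def2-SVP in the gas phase that comes to 3.7 kcal/mol. The remaining entry on the board is a reaction energy in electronic energy between the separate, relaxed molecules of the two sides at ωB97X-D/def2-SVP//B3LYP-D3(BJ)/def2-SVP in the gas phase that comes to 14.9 kcal/mol. Outside that comparison, ωB97M-V/def2-TZVP, which benchmarks usually find more accurate, gives this step a barrier of 26.0 kcal/mol and a reaction energy of +8.3 kcal/mol on the same geometries.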